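`F[C:4](=[CH2:7])[CH:2]=[O:1].C1[CH:9]=[CH:3]1`

As drawn, the reacting atoms carry one fluorine, on C4, and one methylene group, shared by C9 and C3, and otherwise only hydrogen: `F[C:4](=[CH2:7])[CH:2]=[O:1].C1[CH:9]=[CH:3]1>>F[C:4]1=[CH:2][O:1][C@H:3]2C[C@H:9]2[CH2:7]1`. As drawn, from left to right, this step is a hetero-Diels-Alder reaction of a heterodiene with an alkene. The heterodiene `[CH2:7]=[C:4](F)[CH:2]=[O:1]` is an aldehyde whose carbon, C2, is bonded to O1 and to the fluorine-bearing carbon, with C7 as the methylene end of the chain. The alkene `[CH:3]1=[CH:9]C1` is cyclopropene, a three-membered ring with C9 and C3 as its doubly bonded carbons. The product side holds one molecule, `F[C:4]1=[CH:2][O:1][C@H:3]2C[C@H:9]2[CH2:7]1`, a six-membered ring of O1, C2, C4, C7, C9 and C3, fused along C9-C3 to a three-membered ring. Two bonds are new: C7-C9 forms and O1-C3 forms. C7-C4, C2-O1 and C9-C3 each drop to a single bond, and C4-C2 rises to a double bond. Both levels are run on one set of geometries, from B3LYP-D3(BJ)/def2-SVP; the energies are electronic, in the gas phase; reaction energies are differences between the separate, relaxed molecules of the two sides. From B3LYP-D3(BJ)/def2-SVP to B3LYP-D3(BJ)/def2-TZVP this step's reaction energy goes from -55.6 kcal/mol to -49.3 kcal/mol: a shift of +6.3 kcal/mol. Within the class, over 174 counted steps, the median shift is +7.1 kcal/mol, with eight of ten between +6.6 kcal/mol and +7.9 kcal/mol; this step, one of those counted, lies under that span. Given a further step of the class, the estimate of the reaction energy at B3LYP-D3(BJ)/def2-TZVP is the value at B3LYP-D3(BJ)/def2-SVP plus 7.1 kcal/mol, with a margin of 0.8 kcal/mol, as far as that span reaches from the median; that margin is on the change of level alone. On this step: -55.6 kcal/mol plus 7.1 kcal/mol gives -48.5 kcal/mol; at B3LYP-D3(BJ)/def2-TZVP the calculation gives -49.3 kcal/mol; the two values lie 0.8 kcal/mol apart, inside the margin; a step beyond the span's end nearer the median can still lie inside the margin, which is the span's longer side.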